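In `CC(C)(C)C[C:3]#[CH:9].C[S:4][OH:7]>>CC(C)(C)C[C:3](=[CH2:9])[S@:4](C)=[O:7]`, the bonds to be made are C9-H7 and C3-S4, and the bond to be broken is O7-H7.

The step drawn here, read from left to right, is a syn addition of a sulfenic acid to an alkyne over five centres, giving the vinyl sulfoxide.

What are the two molecules on the left? The alkyne `[CH:9]#[C:3]CC(C)(C)C` is a terminal one. C9 is its end carbon and bears one hydrogen. C3 is the inner alkyne carbon and carries a methylene group, which in turn bears a tert-butyl group. The sulfenic acid `C[S:4][OH:7]` has a divalent sulfur, S4, bonded to a methyl group and to O7, and O7 bears H7.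

What stands on the right? The vinyl sulfoxide `[CH2:9]=[C:3](CC(C)(C)C)[S@:4](C)=[O:7]` is a single molecule that holds every atom of both starting molecules. Its C9 is a methylene end with two hydrogens, the former H7 being one of them. C9-C3 is drawn as a triple bond on the left and as a double bond on the right. C3 bears no hydrogen on either side.

What has become of the sulfur? In the product, S4 carries three groups: the methyl group, C3 and O7, which is drawn doubly bonded to S4 and bears no hydrogen. S4 is a stereocentre here, drawn with one defined configuration.

By reaction energy is meant the difference between the separate, relaxed molecules of the two sides; one set of geometries, optimised at B3LYP-D3(BJ)/def2-SVP, serves both levels; electronic energies in the gas phase are used throughout. This step's reaction energy reads -25.5 kcal/mol at B3LYP-D3(BJ)/def2-SVP and -31.2 kcal/mol at B3LYP-D3(BJ)/def2-TZVP: a shift of -5.7 kcal/mol. Over 289 counted steps of this class, the median shift is -5.9 kcal/mol and eight of ten fall between -6.6 kcal/mol and -4.5 kcal/mol; among those counted, this step lies inside that span. With a further step of this class in hand, the estimate of the reaction energy at B3LYP-D3(BJ)/def2-TZVP is the value at B3LYP-D3(BJ)/def2-SVP less 5.9 kcal/mol, with a margin of 1.4 kcal/mol (how far the span above reaches from its median); that margin is on the change of level alone. Worked on this step, -25.5 kcal/mol less 5.9 kcal/mol makes -31.4 kcal/mol, where B3LYP-D3(BJ)/def2-TZVP gives -31.2 kcal/mol, 0.2 kcal/mol away, inside the margin.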